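Let us start with what is drawn on the board: `C[N:3]([N:1](N)[CH:8](C)N)[CH3:2]`. N3 carries two methyl groups, and one of them is C2. N3 is bonded to N1, and N1 bears an amino group of its own and the carbon C8. On C8 we find a methyl group, an amino group and the hydrogen H8. The products are `C[N-:3][N+:1](=[NH2+])[C-:8](C)N` and methane, `[CH4:2]`. What must happen can be read straight off these drawings. C2-N3 breaks, C8-H8 breaks, and C2-H8 forms. The atoms C2, N3, N1, C8 and H8 make up the ring of five atoms at the transition state. In the fragment left over, the drawing puts a negative formal charge on N3 and on C8, and a positive one on N1 and on its former amino nitrogen.

What would one expect with nothing but these drawings? The forecaster reasoned that no group in the reactant could take up the charges left behind, so that the product should lie high above the reactant. Two sturdy bonds would have to be given up unassisted, and the forecaster expected a very high barrier of the kind it thought typical for thermal loss of an alkane from a saturated framework. Since the product should be costly, the forecaster argued that the transition state would look like the product and be late. On the sequence, the forecaster thought that the methyl carbon could not accept a hydrogen while firmly bound to nitrogen, so that C2-N3 should change before C8-H8. From that the forecaster inferred that the path would run in two stages, with the stretching of the carbon-nitrogen bond expected to be followed by the hydrogen shift.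

Now we walk the path itself, and we need two conventions for that. For the energies, the level is B3LYP-D3(BJ)/def2-SVP in the gas phase and the energies are given in electronic energy, unless something else is named; a barrier is counted from the minimum at the reactant end of the path. For the bonds, the bond orders are of Wiberg's kind, in the IAO basis.

We look at the reactant end of the stretch, and at where the methyl carbon stands relative to its nitrogen and to H8: at 1% of the stretch of the path in which the bonds change the electronic energy at B3LYP-D3(BJ)/def2-SVP in the gas phase is 35.1 kcal/mol above the minimum at the reactant end of the path, with C2-H8 at 2.12 Å (bond order 0.02), C8-H8 at 1.10 Å (0.90), C2-N3 at 1.79 Å (0.89).

Next we ask how high the top of the path lies. The climb comes out as a 70.5 kcal/mol barrier in electronic energy above the minimum at the reactant end of the path at B3LYP-D3(BJ)/def2-SVP in the gas phase. A second functional on the same geometries yields a 78.1 kcal/mol barrier in electronic energy above the minimum at the reactant end of the path at ωB97M-V/def2-TZVP//B3LYP-D3(BJ)/def2-SVP in the gas phase. On the height, the blind forecast of 70.0 kcal/mol for the barrier in electronic energy above the minimum at the reactant end of the path at B3LYP-D3(BJ)/def2-SVP in the gas phase was 0.5 kcal/mol too low, which counts as a hit.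

Where on the stretch does that top sit? In the calculation, the transition state comes at 63% of the stretch of the path in which the bonds change. The blind forecast that the transition state would be late does not hold: judged by how far the bond changes have come, the transition state is central.

What of the two breaking bonds at that point? We find that at the transition state, C8-H8 is less advanced than C2-N3. Along the whole path the matter is this: the blind forecast that C2-N3 would change before C8-H8 along the path has the numbers leaning in its favour: they put C2-N3 ahead, though not by enough on every measure for a firm call.

Then the manner in which the changes are spread over the path. The forecast that the path would run in two stages does not hold: along the path the bonds change in one stage.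

What remains is the product end, where we look at the hydrogen on its new carbon and at the gap between methane and the nitrogen fragment: at 100% of the stretch of the path in which the bonds change the electronic energy at B3LYP-D3(BJ)/def2-SVP in the gas phase is 42.2 kcal/mol above the minimum at the reactant end of the path, with C2-H8 at 1.10 Å (bond order 0.92), C8-H8 at 1.86 Å (0.06), C2-N3 at 2.59 Å (0.04).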